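Let us put `C[O:5][NH:6][N:9]=[C:2]=O` on the board and read it as drawn. O5 carries a methyl group on one side and N6 on the other. N6 bears a hydrogen and is joined to N9. N9 is doubly bonded to C2, and C2 carries a terminal oxygen, so C2 sits in a cumulated unit between a nitrogen and an oxygen. In the product `[H]/[N:6]=[N:9]/[C:2](=O)[O:5]C` the methoxy group has moved. O5-C2 forms and N6-O5 breaks. N9-C2 drops to a single bond, and N6-N9 rises to a double bond. The reacting atoms O5, N6, N9 and C2 close a ring of four atoms at the transition state.

What would one expect from the structures alone? The forecaster reasoned that C2 is strongly electrophilic and that the lone pairs on O5 could reach it. It reasoned that the nitrogen-oxygen bond is weak and that the lone pair on N6 could push toward N9 as O5 leaves. The forecaster judged the driving force to be large, so the transition state should come early and look like the reactant. The forecaster pictured the attack of O5 on C2 as the event that organises the ring, so the new bond was expected to change before the old one gives way. The path would then run in two stages through one saddle point, formation and then cleavage. The forecaster thought that the small ring would cost something, while the weak bond should keep the barrier moderate.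

Now we walk the path from the reactant end. Here is our convention for the energies: unless something else is named, an energy here is an electronic energy at B3LYP-D3(BJ)/def2-SVP in the gas phase, and a barrier is counted from the minimum at the reactant end of the path. One further convention: by bond order is meant the Wiberg bond order in the IAO basis, by charge the IAO charge.

The place to stop is the middle of the stretch, where we look at both bonds to O5 side by side: at 50% of the stretch of the path in which the bonds change the electronic energy at B3LYP-D3(BJ)/def2-SVP in the gas phase is 35.0 kcal/mol above the minimum at the reactant end of the path, with O5-C2 at 1.73 Å (bond order 0.51), N6-O5 at 1.82 Å (0.59). Where is the saddle point on this scale? We find that the transition state lies at 51% of the stretch of the path in which the bonds change. On its position, the blind forecast that the transition state would be early does not hold: judged by how far the bond changes have come, the transition state is central.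

How high is the climb? The path itself has a 35.0 kcal/mol barrier in electronic energy above the minimum at the reactant end of the path at B3LYP-D3(BJ)/def2-SVP in the gas phase. Single points on the same geometries yield a 37.3 kcal/mol barrier in electronic energy above the minimum at the reactant end of the path at ωB97M-V/def2-TZVP//B3LYP-D3(BJ)/def2-SVP in the gas phase. Regarding the height, the blind forecast of 30.0 kcal/mol for the barrier in electronic energy above the minimum at the reactant end of the path at B3LYP-D3(BJ)/def2-SVP in the gas phase was 5.0 kcal/mol too low.

Next we ask where each of the two bonds to O5 passes its midpoint. For the new bond, O5-C2 is half changed at 54% of the stretch of the path in which the bonds change. For the old one, N6-O5 is half changed at 56% of that stretch. As to the sequence, the blind forecast that O5-C2 would change before N6-O5 along the path stays open: the calculation does not settle it. The forecast that the path would run in two stages does not hold: the path runs in one stage.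

What is left is the product end, where we look once again at O5 and its two partners: at 98% of the stretch of the path in which the bonds change the electronic energy at B3LYP-D3(BJ)/def2-SVP in the gas phase is 3.5 kcal/mol below the minimum at the reactant end of the path, with O5-C2 at 1.40 Å (bond order 1.00), N6-O5 at 2.16 Å (0.03).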